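Study notes, one step. Bonds to track in `C[N:6]=[C:2]=Nc1cccc(F)c1.[O:3]=[CH:4][OH:8]>>C[NH:6]/[C:2](=N/c1cccc(F)c1)[O:3][CH:4]=[O:8]`: N6-H8 and C2-O3 have to form, and O8-H8 has to break. Left side first. The carbodiimide `C[N:6]=[C:2]=Nc1cccc(F)c1` has C2 in the middle, double-bonded to N6 on one side and to a second nitrogen on the other. N6 carries a methyl group; the second nitrogen carries a benzene ring with fluorine meta to it. The acid `[O:3]=[CH:4][OH:8]` has O3 as its carbonyl oxygen on C4, and O8 as the hydroxyl oxygen holding H8. So H8 moves from O8 to N6, and O3 has to reach C2. The oxygen that gives up its hydrogen is a different oxygen from the one that bonds to C2. As drawn, N6-C2 drops to a single bond, O3-C4 drops to a single bond, and C4-O8 rises to a double bond. The nitrogen with the ring keeps its double bond to C2.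

As drawn, from left to right, this step is an addition of a carboxylic acid to a carbodiimide over a ring of six, giving the O-acylisourea.

Two conventions before any numbers. By bond order is meant the Wiberg bond order in the IAO basis. Energies are given in electronic energy at B3LYP-D3(BJ)/def2-SVP in the gas phase and a barrier is counted from the complex of the two partners, unless something else is named.

Keep an eye on N6-H8, C2-O3 and O8-H8: at 2% of the stretch of the path in which the bonds change, the electronic energy at B3LYP-D3(BJ)/def2-SVP in the gas phase is 4.5 kcal/mol above the complex of the two partners, with N6-H8 at 1.65 Å (bond order 0.17), C2-O3 at 2.53 Å (0.03), O8-H8 at 1.01 Å (0.68).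

Where does the transition state lie along this path? The transition state lies at 41% of the stretch of the path in which the bonds change. The climb to it comes out, in the calculation, as a 15.0 kcal/mol barrier above the complex of the two partners, in electronic energy at B3LYP-D3(BJ)/def2-SVP in the gas phase. The calculation also has a 17.2 kcal/mol barrier above the complex of the two partners, in electronic energy at ωB97M-V/def2-TZVP//B3LYP-D3(BJ)/def2-SVP in the gas phase.

How far have the forming and breaking bonds come by then, going by bond order? The three forming and breaking bonds have made 47% of their change in bond order at the transition state, on average: by that measure (under 40% early, over 60% late) it is central; where it lies on the way, in per cent of the stretch, is another measure. Which of the two new bonds has come further at the transition state? At the transition state, C2-O3 is less advanced than N6-H8. And how do O8-H8 and N6-H8 compare there? O8-H8 and N6-H8 are about equally far along at the transition state.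

Do the bonds change together or one after the other? Along the path C2-O3 lags behind N6-H8, and along the path O8-H8 and N6-H8 change together. At what point of the stretch is each of the three half changed? N6-H8 is half changed at 39% of the stretch of the path in which the bonds change, O8-H8 is half changed at 39% of that stretch, and C2-O3 is half changed at 62% of that stretch. Along the path the bonds change in one stage.

Now C2-O3 again, with N6-H8 and O8-H8 beside it: at 99% of the stretch of the path in which the bonds change, the electronic energy at B3LYP-D3(BJ)/def2-SVP in the gas phase is 1.8 kcal/mol below the complex of the two partners, with N6-H8 at 1.02 Å (bond order 0.81), C2-O3 at 1.46 Å (0.85), O8-H8 at 1.74 Å (0.08). The path goes on beyond the point at 99% of that stretch: the energy there is still 5.3 kcal/mol above the minimum at the product end of the path. The whole path has a reaction energy that comes to -7.1 kcal/mol between the minima at the two ends of the path, in electronic energy at B3LYP-D3(BJ)/def2-SVP in the gas phase.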